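`C[C:8](C)=[O+:7][O-:5].Fc1cccc(C[OH:4])c1>>C[C:8](C)([O:7][OH:5])[O:4]Cc1cccc(F)c1`

`C[C:8](C)=[O+:7][O-:5].C1COC(C[OH:4])O1>>C[C:8](C)([O:7][OH:5])[O:4]CC1OCCO1`

One class holds both reactions shown: taken from left to right as drawn, either one is an addition of the O-H bond of a single water or alcohol molecule across a carbonyl oxide, computed in the gas phase.

The single change between the two structures is the group on the methylene carbon of the alcohol: a 3-fluorophenyl ring in the 3-fluorophenyl member, a 1,3-dioxolan-2-yl ring in the 1,3-dioxolan-2-yl member. That second ring has five members, two of them oxygen atoms, and is attached through the carbon between those oxygens. Left-hand side of each reaction: two separate molecules. One is the carbonyl oxide, with C8 carrying two methyl groups and double-bonded to O7, which bears the positive charge, while O5 on O7 bears the negative charge. The other is the alcohol, with its O4-H4 bond. Right-hand side of each: one neutral molecule, in which C8 carries O4 and O7, and O7 leads on to O5 and H4, a hydroperoxy group. In both members C8-O4 and O5-H4 are new bonds, O4-H4 is lost, and C8-O7 drops to a single bond. The changed group sits one atom off O4: on each side it is bonded to the methylene carbon, and that carbon is bonded to O4, which on the right-hand side is also bonded to C8.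

What is compared throughout is the electronic reaction energy at B3LYP-D3(BJ)/def2-SVP; in the solvent model no structure is relaxed again: reactants and products stand as optimised in the gas phase; right-hand side less left-hand side, taken between the separate, relaxed molecules of the two sides: that is either member's reaction energy; which member has the lower, that is the more negative, reaction energy is said only for differences above 1.0 kcal/mol.

For the reaction energy in the gas phase the calculation returns -44.0 kcal/mol for the 3-fluorophenyl member and -47.7 kcal/mol for the 1,3-dioxolan-2-yl member; the 1,3-dioxolan-2-yl member's reaction energy is the lower of the two, by 3.7 kcal/mol.

The reaction energies in a conductor-like polarizable continuum model of toluene are -39.8 kcal/mol (the 3-fluorophenyl member) and -43.9 kcal/mol (the 1,3-dioxolan-2-yl member): a difference of 4.1 kcal/mol, and the 1,3-dioxolan-2-yl member lies lower.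

The difference, the 1,3-dioxolan-2-yl member's reaction energy less the 3-fluorophenyl member's, is itself a reaction energy: that of a formal exchange, the 1,3-dioxolan-2-yl member's reaction run forwards and the 3-fluorophenyl member's run backwards.

The 3-fluorophenyl member's reaction energy shifts by +4.2 kcal/mol between the gas phase and the conductor-like model of toluene; the 1,3-dioxolan-2-yl member's shifts by +3.8 kcal/mol; the difference reads -3.7 kcal/mol in the gas phase and -4.1 kcal/mol in the conductor-like model of toluene and so changes by 0.4 kcal/mol.

In this class, where 132 pairs of 95 reactions are counted, a pair's difference changes by a median of 0.3 kcal/mol, against 3.6 kcal/mol for a reaction energy alone, both as sizes; in eight pairs out of ten the change is 0.7 kcal/mol or less; a lower member can be named in the gas phase in 87 pairs: in the conductor-like model of toluene the same member is lower in 81, the other in none, and the call is too close in 6; that count includes this pair.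

If the pair is a new one of this class, no correction is applied: the difference in the gas phase is taken over in the conductor-like model of toluene, and eight times out of ten that misses by 0.7 kcal/mol or less; of the 87 ranked pairs the ranking survives in 81; for a single reaction energy the median shift is 3.6 kcal/mol, two times the difference's 0.3 kcal/mol or more; whether the continuum model is right in itself, these counts do not say.

Held against that rule, this pair's difference changes by 0.4 kcal/mol, within the rule's 0.7 kcal/mol; the 1,3-dioxolan-2-yl member stays the lower member, in the gas phase and in the conductor-like model of toluene.

How often such an estimate holds was counted on some computed cases of the class; for further cases it may hold less often.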